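Note to self, the step to work through: `C#[C:6][CH:9](C)[NH:4][C:5](C)=O>>[H]/[N:4]=[CH:9]\C.C#[C:6][C:5](C)=O`.

The forecaster's first thought on seeing these structures was that a ring of four atoms would be a poor place for so many bond changes, since so tight a cyclic array should not reach good overlap for all of them at once. The four atoms in question are C5, N4, C9 and C6. On the drawing, N4 carries the acetyl group through C5, and C9 carries N4, a methyl group and the ethynyl group through C6. C5-C6 forms, C6-C9 breaks, C5-N4 breaks and C9-N4 rises to a double bond. The two fragments are `[H]/N=C\C` and `C#CC(C)=O`.

The forecaster reasoned that the amide bond C5-N4 should be costly to sever, since the nitrogen lone pair would be delocalised into the carbonyl. It reasoned that C6-C9 should also be a strong single bond to a triple-bonded carbon. The forecaster judged that the new conjugated ketone and the new carbon-nitrogen double bond would not repay those losses and the tight ring. The forecaster expected an uphill step with a barrier in the range of concerted four-centre shifts. The forecaster reasoned that an uphill step should have a transition state resembling the products. C6-C9 was expected to be largely broken at that point, and C5-C6 should be fairly well advanced. The forecaster concluded that the transition state would be late.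

Now the calculation, energy first. The level is ωB97M-V/def2-TZVP//B3LYP-D3(BJ)/def2-SVP in the gas phase and the energies are given in electronic energy, unless something else is named; a barrier is counted from the minimum at the reactant end of the path. How high is the climb? Keeping the structures of the saddle point and of the minima on both sides as B3LYP-D3(BJ)/def2-SVP gave them, the barrier in electronic energy above the minimum at the reactant end of the path in the gas phase is 82.0 kcal/mol at B3LYP-D3(BJ)/def2-SVP, 84.2 kcal/mol at M06-2X/def2-TZVP and 82.5 kcal/mol at ωB97M-V/def2-TZVP. The blind forecast of 62.0 kcal/mol for the barrier in electronic energy above the minimum at the reactant end of the path at ωB97M-V/def2-TZVP//B3LYP-D3(BJ)/def2-SVP in the gas phase came out 20.5 kcal/mol too low. For the step as a whole, next comes a reaction energy in electronic energy between the minima at the two ends of the path at ωB97M-V/def2-TZVP//B3LYP-D3(BJ)/def2-SVP in the gas phase that comes to 29.3 kcal/mol.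

What do the two carbon-carbon distances look like? For the forming bond, the path offers a C5-C6 distance of 1.46 Å at the product end of the path and a C5-C6 distance of 2.28 Å at the transition state. The forecast of 1.95 Å for C5-C6 came out 0.33 Å too short. On the breaking side stand a C6-C9 distance of 1.48 Å at the reactant end of the path and a C6-C9 distance of 2.52 Å at the transition state. The forecast of 2.15 Å for C6-C9 came out 0.37 Å too short. The amide link shows a C5-N4 distance of 1.38 Å at the reactant end of the path and a C5-N4 distance of 1.54 Å at the transition state.

Then the electrons. The bond orders are of Wiberg's kind, in the IAO basis and the charges are IAO charges, at B3LYP-D3(BJ)/def2-SVP. The alkyne carbon carries a charge of -0.05 e on C6 at the reactant end of the path and a charge of -0.37 e on C6 at the transition state. Its old partner carries a charge of 0.00 e on C9 at the reactant end of the path and a charge of 0.17 e on C9 at the transition state.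

How far has each bond come? The two carbon-carbon bonds stand at a bond order of 0.29 for C5-C6 and a bond order of 0.11 for C6-C9. As shares of the whole change, C6-C9 has made 89% of its change in bond order, and C5-C6 has made 28% of its change in bond order. For the amide link, C5-N4 has made 32% of its change in bond order. Over the set, the three forming and breaking bonds have made 50% of their change in bond order on average. The blind forecast that the transition state would be late does not hold: this is a central transition state.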